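The problem as it is set. Given is the step `C/[C:4](O)=[C:3](/C)[C:6](C)(C)[OH:9]>>C[C:4](O)([OH:9])[C:3](C)=[C:6](C)C`. How high is the barrier, and which of the two carbon-oxygen bonds, C4-O9 or C6-O9, is further along at the transition state? For the convention, energies are given in electronic energy at B3LYP-D3/TZVP in the gas phase, unless something else is named, and a barrier is counted from the reactant as the data set optimised it on its own. The RGD1 data set gives the energies, at B3LYP-D3/TZVP; ours, on the set's geometries, are the bond orders and charges, at B3LYP-D3(BJ)/def2-SVP; the set assigned the saddle point to this reaction with a trained classifier, and it reports no path followed from it at a DFT level.

I read the structures before anything else. In the reactant, O9 is a hydroxyl oxygen on C6, and C6 also carries two methyl groups. C6 is bonded to C3, and C3 is drawn with a double bond to C4. C4 bears a methyl group and a hydroxyl group of its own. In the product, O9 is on C4, which now carries two hydroxyl groups. That fixes the bookkeeping. C4-O9 forms. C6-O9 breaks. C4-C3 drops to a single bond. C6-C3 rises to a double bond. The hydroxyl group changes ends on a chain of three carbons, and one molecule gives one molecule.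

What kind of transition state is this? I count the reacting atoms: C4, C3, C6, O9. They form a ring of four atoms, with O9 between the two end carbons.

Now I want an estimate made from the structures alone. The forecaster reasoned that a four-membered arrangement with two partial carbon-oxygen bonds should be costly. The forecaster thought the two methyl groups on the carbon that gives up the oxygen should help it bear positive charge. It reasoned that the hydroxyl group on the enol carbon would feed electron density into the three-carbon unit. The forecaster pictured something like a hydroxide above a stabilised allyl cation, and it expected these effects to bring the cost down from that of an unsubstituted case. On the distances, the forecaster expected the breaking bond to be somewhat shorter than the forming one, since it thought the tertiary carbon would release oxygen more readily than the enol carbon accepts it.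

I take the barrier. The calculation gives a 51.3 kcal/mol barrier in electronic energy at B3LYP-D3/TZVP in the gas phase (above the reactant as the data set optimised it on its own). On that height: the blind forecast of 38.0 kcal/mol for the barrier in electronic energy at B3LYP-D3/TZVP in the gas phase (above the reactant as the data set optimised it on its own) came out 13.3 kcal/mol too low.

I take the other direction next. The two sides differ by a -6.4 kcal/mol reaction energy in electronic energy at B3LYP-D3/TZVP in the gas phase (between the molecules of the two sides, each as the data set optimised it on its own). The way back has a 57.7 kcal/mol reverse barrier in electronic energy at B3LYP-D3/TZVP in the gas phase (above the product as the data set optimised it on its own).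

Now the geometry of the four-membered ring. The saddle point shows C4-O9 at 2.37 Å and C6-O9 at 2.35 Å at the transition state. On the forming bond: the forecast of 2.05 Å for C4-O9 came out 0.32 Å too short. On the breaking bond: the forecast of 1.95 Å for C6-O9 came out 0.40 Å too short.

Distances do not tell me each bond's share of its change. I need bond orders for that, and by bond order is meant the Wiberg bond order in the IAO basis, by charge the IAO charge, at B3LYP-D3(BJ)/def2-SVP on the data set's geometries. The calculation gives a C4-O9 bond order of 0.25 at the transition state and a C6-O9 bond order of 0.28. On how far each has come: C4-O9 stands at 26% of its change in bond order, and C6-O9 stands at 73% of its change in bond order. The carbon chain shows a C4-C3 bond order of 1.32 and a C6-C3 bond order of 1.45.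

Where does the charge sit? The calculation puts -0.85 e on O9, with 0.36 e on C4 and 0.18 e on C6.

I commit.

In short: a barrier of 51.3 kcal/mol in electronic energy at B3LYP-D3/TZVP in the gas phase (above the reactant as the data set optimised it on its own); C6-O9 further along than C4-O9 at the transition state.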